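Which bonds have to be made and broken in `CC(=O)c1cccc([C:7]#[N+:4][S-:5])c1.[CH:9]#[CH:6]>>CC(=O)c1cccc(-[c:7]2[n:4][s:5][cH:6][cH:9]2)c1`?

Two bonds have to be made: C7-C9 forms at one end of the alkyne, S5-C6 forms at the other, and no drawn bond breaks. The step drawn here, read from left to right, is a 1,3-dipolar cycloaddition of a nitrile sulfide to an alkyne.

Start on the left. The first molecule is a benzene ring with two groups in a meta relation: an acetyl group and the nitrile sulfide chain. That chain is bonded to the ring through its carbon C7 and runs on through N4 to S5. C7 and N4 share a triple bond, N4 carries a formal positive charge, and S5, a terminal atom, carries a formal negative charge and has N4 as its only partner. The second molecule is acetylene: C9 and C6 share a triple bond, and each of them carries one hydrogen.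

On the right there is one molecule, with a five-membered ring attached to the benzene ring at C7. In that ring C7 is bonded to N4, N4 to S5, S5 to C6, C6 to C9, and C9 back to C7. Neither N4 nor S5 carries a formal charge on this side. The former triple bonds C7-N4 and C9-C6 are both ring bonds here.

Electronic energies in the gas phase are used throughout; reaction energies are differences between the separate, relaxed molecules of the two sides; the geometries come from B3LYP-D3(BJ)/def2-SVP and stay the same at both levels. From B3LYP-D3(BJ)/def2-SVP to B3LYP-D3(BJ)/def2-TZVP this step's reaction energy goes from -83.9 kcal/mol to -81.2 kcal/mol: a shift of +2.7 kcal/mol. Within the class, over 396 counted steps, the shift has its median at +3.0 kcal/mol; +1.8 kcal/mol to +4.3 kcal/mol holds eight of ten; this step is among those counted and lies inside that span. As to a further step of the class, the estimate of the reaction energy at B3LYP-D3(BJ)/def2-TZVP is the value at B3LYP-D3(BJ)/def2-SVP plus 3.0 kcal/mol, usually to within 1.3 kcal/mol, as far as that span reaches from the median; it is the shift's spread that the margin measures: how near either level comes to the true value is another matter. Applied to this step, the rule turns -83.9 kcal/mol into -80.9 kcal/mol (plus 3.0 kcal/mol), where B3LYP-D3(BJ)/def2-TZVP gives -81.2 kcal/mol; the difference, 0.3 kcal/mol, is inside the margin.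

How often such an estimate holds was counted on some computed cases of the class; for further cases it may hold less often.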